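A hydrogen hops across one carbon: that, the forecaster thought on seeing the structures, was the whole event. I start from the same drawing. The reactant is `[CH3:3][c:1]1[cH:4][nH][c:6](N)[cH:7]1`, a five-membered ring with a ring nitrogen that bears a hydrogen, an amino group on C6 and a methyl group, C3, on C1. The product is `C=C1[CH-]N[C+](N)C1`. With labels the step is `N[c:6]1[nH][cH:4][c:1]([CH3:3])[cH:7]1>>N[C+:6]1N[CH-:4][C:1](=[CH2:3])[CH2:7]1`.

I read the bonds off the drawing. C3-H3 breaks. C7-H3 forms. C3 and C7 are both joined to C1, so the reacting atoms H3, C3, C1 and C7 close a ring of four atoms. C3-C1 rises to a double bond. The product is drawn with a positive formal charge on C6 and a negative one on C4.

Now the forecast. The forecaster reasoned that no lone pair and no heteroatom could hand the hydrogen over. It reasoned that the hydrogen would have to bridge two carbons through a four-membered arrangement with poor overlap. It expected one strong bond to hydrogen to be given up while the new one would be only partly made. The forecaster judged such a shift to be among the costliest moves a molecule can make on its own.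

Then the surroundings. The forecaster thought the product would give up the stabilization of the conjugated ring. It reasoned that the amino group and the neighbouring nitrogen would help the positive end, but it expected a charge-separated species without any medium to lie high above the neutral reactant. The step should therefore be strongly uphill, and the transition state should look like the product. The forecaster pictured the old bond as stretched beyond a normal bond and expected the new one to be already fairly short. Intrinsic cost and the uphill energy should, it argued, stack into a very high barrier.

I commit to that picture and turn to the calculation. Geometry comes before energy. The calculation gives a C3-H3 distance of 1.10 Å at the reactant end of the path. That is where H3 starts. At the saddle point the calculation gives 1.33 Å for C7-H3 and 1.72 Å for C3-H3 at the transition state. At the other end it gives a C7-H3 distance of 1.11 Å at the product end of the path. As for the course of the path, the path runs in one stage.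

How much bonding does H3 have while it bridges? A convention is needed here: bond orders are Wiberg bond orders in the IAO basis and charges are IAO charges, at B3LYP-D3(BJ)/def2-SVP. The calculation gives a bond order of 0.45 for C7-H3 at the transition state and a bond order of 0.26 for C3-H3. In terms of progress, on average the two forming and breaking bonds stand at 63% of their change in bond order. The calculation also gives a synchronicity of 0.79 at the transition state.

What does H3 carry on the way? The calculation gives a charge of 0.13 e on H3 at the reactant end of the path and then a charge of 0.26 e on H3 at the transition state. For the methyl carbon at the same point it gives a charge of -0.60 e on C3.

Now the energies, and their convention: the level is ωB97M-V/def2-TZVP//B3LYP-D3(BJ)/def2-SVP in the gas phase and the energies are given in electronic energy, unless something else is named; a barrier is counted from the minimum at the reactant end of the path. For the two ends the calculation gives a reaction energy of 56.9 kcal/mol in electronic energy between the minima at the two ends of the path at ωB97M-V/def2-TZVP//B3LYP-D3(BJ)/def2-SVP in the gas phase. For the climb it gives a barrier of 102.7 kcal/mol in electronic energy above the minimum at the reactant end of the path at ωB97M-V/def2-TZVP//B3LYP-D3(BJ)/def2-SVP in the gas phase.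

I go through the items one by one. On the position of the saddle point: the blind forecast that the transition state would be late holds: the saddle point is late. On the new bond: the blind forecast of 1.35 Å for C7-H3 at the transition state came out 0.02 Å too long, which counts as a hit. On the old bond: the forecast of 1.50 Å for C3-H3 came out 0.22 Å too short. On the barrier: the blind forecast of 85.0 kcal/mol for the barrier in electronic energy above the minimum at the reactant end of the path at ωB97M-V/def2-TZVP//B3LYP-D3(BJ)/def2-SVP in the gas phase came out 17.7 kcal/mol too low.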